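`C[C:7]#[N+:9][CH2-:2].C/[CH:6]=[CH:8]\C(F)(F)F>>C[C:7]1=[N:9][CH2:2][C@H:8](C(F)(F)F)[C@@H:6]1C`

`C[C:7]#[N+:9][CH2-:2].CCC(=O)/[CH:8]=[CH:6]\C>>CCC(=O)[C@@H:8]1[CH2:2][N:9]=[C:7](C)[C@@H:6]1C`

The two reactions shown share their class: either one, taken from left to right as drawn, is a 1,3-dipolar cycloaddition of a nitrile ylide to an alkene.

The trifluoromethyl member and the propanoyl member take the same nitrile ylide on the left-hand side: C2 is its methylene end with the formal negative charge, N9 has the formal positive charge, and C7 bears a methyl group. The second molecule on the left-hand side of each member is an open-chain alkene with the double bond C6-C8 and a methyl group on C6. The right-hand side of each member is a single molecule, a five-membered ring of C7, N9, C2, C8 and C6, with no formal charges. The bonds C7-C6 and C2-C8 are new on that side. C6-C8 drops to a single bond, and the carbon-nitrogen triple bond of the ylide appears as a double bond in the ring. The one changed group stands on C8: a trifluoromethyl group in the trifluoromethyl member, a propanoyl group in the propanoyl member. On both sides of each reaction that group is bonded directly to C8, an atom whose bonds change, and C6 is a neighbour of C8 on both sides.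

One definition serves both members: right-hand side less left-hand side, taken between the separate, relaxed molecules of the two sides; structures are not part of the comparison: reactants and products are those optimised at B3LYP-D3(BJ)/def2-SVP for both levels; neither the kind of energy nor the medium changes: each number is an electronic reaction energy in the gas phase; lower means further towards the negative; at 1.0 kcal/mol or less apart, two reaction energies are too close to call.

The trifluoromethyl member's reaction energy at M06-2X/def2-TZVP amounts to -76.5 kcal/mol, the propanoyl member's to -72.9 kcal/mol; the difference comes to 3.6 kcal/mol, and the lower value belongs to the trifluoromethyl member.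

At ωB97M-V/def2-TZVP the trifluoromethyl member shows a reaction energy of -80.0 kcal/mol, the propanoyl member one of -76.7 kcal/mol: the trifluoromethyl member is lower in reaction energy by 3.3 kcal/mol.

On paper, the propanoyl member's reaction forwards and the trifluoromethyl member's backwards add up to an exchange, whose energy is the propanoyl member's reaction energy less the trifluoromethyl member's.

Between M06-2X/def2-TZVP and ωB97M-V/def2-TZVP the shifts in reaction energy are -3.5 kcal/mol for the trifluoromethyl member, -3.8 kcal/mol for the propanoyl member; the difference was +3.6 kcal/mol and becomes +3.3 kcal/mol: a change of 0.3 kcal/mol.

For this class the count runs over 149 pairs, which draw on 176 reactions: this change of level shifts a reaction energy by 3.7 kcal/mol and the difference within a pair by 0.2 kcal/mol, median sizes; in eight pairs out of ten the difference changes by at most 0.4 kcal/mol; of 107 pairs with a lower member at M06-2X/def2-TZVP, that member is still the lower at ωB97M-V/def2-TZVP in 103, the other one in none, and the call is too close in 4; that count includes this pair.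

Looking ahead to the next pair of this class, no correction is applied: the difference at M06-2X/def2-TZVP is taken over at ωB97M-V/def2-TZVP, and eight times out of ten that misses by 0.4 kcal/mol or less; the ranking is kept in 103 of 107 ranked pairs; the 0.2 kcal/mol of a difference compares with 3.7 kcal/mol for a reaction energy on its own: at least double; whether either level is right in itself, these counts do not say.

Carried over unchanged, this pair's difference would be off by 0.3 kcal/mol, within the 0.4 kcal/mol allowed; the trifluoromethyl member stays the lower member, at M06-2X/def2-TZVP and at ωB97M-V/def2-TZVP.

How often such an estimate holds was counted on some computed cases of the class; for further cases it may hold less often.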